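Start at the reactant end of the path, with the step as drawn: `CS[C:3](=[S:8])[O:4][CH2:1]/[CH:5]=[CH:2]/C1CC1>>CS[C:3]([S:8][C@H:2](C1CC1)[CH:5]=[CH2:1])=[O:4]`.

The step drawn here, read from left to right, is a [3,3] rearrangement of an O-allylic thiono compound to the S-allylic thiolo compound, drawn as one step.

On the left, C3 carries a methylthio group, a double bond to S8 and a single bond to O4. O4 is bonded to the methylene carbon C1, C1 is bonded to C5, and C5 is joined by a double bond to C2, which bears a cyclopropyl ring. Read in order, S8, C3, O4, C1, C5 and C2 make a chain of six atoms. On the right, S8 is bonded to C2 and O4 has parted from C1. So one bond forms, S8-C2, and one breaks, O4-C1. Inside the chain the drawing changes as well: C3-O4 rises to a double bond, S8-C3 drops to a single bond, C1-C5 rises to a double bond and C5-C2 drops to a single bond. C3 stays bonded to both S8 and O4 on the two sides of the arrow. The methylthio group stays on C3, the cyclopropyl ring stays on C2, and C1 becomes the methylene end of a vinyl group on C2.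

The two distances to watch are S8-C2 and O4-C1. The setting, unless another is named: electronic energy, B3LYP-D3(BJ)/def2-SVP, the gas phase, with a barrier measured from the minimum at the reactant end of the path. By bond order is meant the Wiberg bond order in the IAO basis, by charge the IAO charge. Look at S8 and C2, and at O4 and C1: at 3% of the stretch of the path in which the bonds change, the electronic energy at B3LYP-D3(BJ)/def2-SVP in the gas phase is 14.0 kcal/mol above the minimum at the reactant end of the path, with S8-C2 at 2.85 Å (bond order 0.04), O4-C1 at 1.55 Å (0.80).

Where does the transition state lie? The transition state comes at 34% of the stretch of the path in which the bonds change. The calculation gives it a barrier of 23.5 kcal/mol above the minimum at the reactant end of the path, in electronic energy at B3LYP-D3(BJ)/def2-SVP in the gas phase, and beside that stands a barrier of 28.9 kcal/mol above the minimum at the reactant end of the path, in electronic energy at ωB97M-V/def2-TZVP//B3LYP-D3(BJ)/def2-SVP in the gas phase. At the saddle point the six reacting atoms form a ring, and they lie roughly as in the boat form of cyclohexane.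

Is this transition state early, central or late? Early or late is judged here by the bond orders: on average the two forming and breaking bonds have come 45% of their way at the transition state (early under 40%, late over 60%), which makes it central; the place on the way, in per cent of the stretch, is a second measure.

Do S8-C2 and O4-C1 change together or one after the other? Along the path S8-C2 lags behind O4-C1. Each of the two bonds has its own midpoint in the calculation. O4-C1 reaches half of its change at 27% of the stretch of the path in which the bonds change, and S8-C2 reaches half of its change at 53% of that stretch.

How do the two bonds stand against each other at the saddle point? O4-C1 is further along than S8-C2 at the transition state. The path has a single stage.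

The atoms to read once again are S8 and C2, then O4 and C1: at 98% of the stretch of the path in which the bonds change, the electronic energy at B3LYP-D3(BJ)/def2-SVP in the gas phase is 7.5 kcal/mol above the minimum at the reactant end of the path, with S8-C2 at 2.00 Å (bond order 0.85), O4-C1 at 2.62 Å (0.02).

The point at 98% of that stretch is not the path's end: its energy stands 14.9 kcal/mol above the minimum at the product end of the path. The calculation assigns the step a -7.4 kcal/mol reaction energy between the minima at the two ends of the path, in electronic energy at B3LYP-D3(BJ)/def2-SVP in the gas phase.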